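Look at the ether as drawn, `CC[C:6]([O:2][CH2:5][CH:1]=[CH2:3])=[CH2:8]`. C6 carries an ethyl group, the oxygen O2, and a double bond to the methylene end C8. O2 is joined on its other side to the methylene carbon C5. C5 is joined to C1, which bears one hydrogen and has its double bond to the methylene end C3. The ethyl group is the one substituent on this chain of six atoms; C3, C5 and C8 are plain methylenes. Reading across to the product, `[CH2:5]=[CH:1][CH2:3][CH2:8][C:6](=[O:2])CC`, the allyl unit has moved from the oxygen onto C8, and the oxygen now sits in a ketone. The whole change is `CC[C:6]([O:2][CH2:5][CH:1]=[CH2:3])=[CH2:8]>>CC[C:6](=[O:2])[CH2:8][CH2:3][CH:1]=[CH2:5]`.

C8-C3 forms and O2-C5 breaks. C6-O2 rises to a double bond, and C5-C1 rises to a double bond. C8-C6 drops to a single bond, and C1-C3 drops to a single bond. Both paths make and break the same bonds, and they differ by name: at the transition state the reacting atoms form a ring of six atoms, a chair on one path and a boat on the other.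

The forecaster reasoned that the boat would suffer from eclipsed carbon-hydrogen bonds along the partial bonds. It reasoned that a repulsive contact across the ring would add to that. The forecaster argued that nothing in this open chain would force the ends into a boat. The ethyl group on C6 might add a little to the gap. The forecaster expected that the chair path would have the lower barrier, and that the gap would be a clear one.

Energies are given in electronic energy at ωB97M-V/def2-TZVP//B3LYP-D3(BJ)/def2-SVP in the gas phase, unless something else is named, and a barrier is counted from the reactant at its lowest located minimum. The blind forecast that the chair path would have the lower barrier holds: the barrier in electronic energy above the reactant at its lowest located minimum at ωB97M-V/def2-TZVP//B3LYP-D3(BJ)/def2-SVP in the gas phase on the boat path, 36.6 kcal/mol, is higher than that on the chair path, 32.5 kcal/mol. As for the size of the gap, the blind forecast of 6.0 kcal/mol for the gap by which the chair path would lie below the other, both barriers taken in electronic energy above the reactant at its lowest located minimum at ωB97M-V/def2-TZVP//B3LYP-D3(BJ)/def2-SVP in the gas phase, came out 1.9 kcal/mol too large, which counts as a hit.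

Now to what the two saddle points look like, one path at a time. Bond orders are Wiberg bond orders in the IAO basis, at B3LYP-D3(BJ)/def2-SVP. On the chair path the optimised structure has 2.33 Å for C8-C3 and 1.89 Å for O2-C5 at the chair transition state. How far have these two bonds come by then? C8-C3 has covered 32% of the way to its product bond order, and O2-C5 has covered 51% of the way to its product bond order. Of the two bonds on this path, O2-C5 is further along than C8-C3 at the chair transition state.

The same questions go to the boat path, where the saddle point has 2.39 Å for C8-C3 and 1.94 Å for O2-C5 at the boat transition state. C8-C3 has covered 30% of the way to its product bond order, and O2-C5 has covered 56% of the way to its product bond order. Here too, O2-C5 is further along than C8-C3 at the boat transition state.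

Both paths lead to `C=CCCC(=O)CC`. At the product side, the reaction energy in electronic energy between the separate, relaxed molecules of the two sides at ωB97M-V/def2-TZVP//B3LYP-D3(BJ)/def2-SVP in the gas phase on the chair path, -20.4 kcal/mol, and that on the boat path, -20.4 kcal/mol, are about the same.

Now the two barriers as a pair: the barrier in electronic energy above the reactant at its lowest located minimum at ωB97M-V/def2-TZVP//B3LYP-D3(BJ)/def2-SVP in the gas phase of the boat path lies 4.1 kcal/mol above that of the chair path. The chair path is favoured over the boat path, of the paths computed.

What differs between the two saddle points? Take the bond that forms: C8-C3 at the boat transition state, 2.39 Å, is longer than that bond at the chair transition state, 2.33 Å. For the bond that breaks, O2-C5 at the boat transition state, 1.94 Å, is longer than that bond at the chair transition state, 1.89 Å. In bond order, the share of its change in bond order that C8-C3 has made at the chair transition state, 32%, and that at the boat transition state, 30%, are about the same. As for the place of the saddle point along the path, the transition state is central in both paths. The energies from the geometry optimisation itself give a second pair of barriers: the barrier in electronic energy above the reactant at its lowest located minimum at B3LYP-D3(BJ)/def2-SVP in the gas phase on the chair path, 27.7 kcal/mol, is lower than that on the boat path, 31.2 kcal/mol.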